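First the drawing. In `CC(=O)[N-:2][N+:1](C)=[CH2:6]` N2 carries an acetyl group and N1 carries a methyl group. C6 is a methylene end on N1, with no substituent. N2 and C6 are the two reacting ends. In `C[C:7]#[C:3]CO` the triple bond runs between C7 and C3. C7 bears a methyl group and C3 bears a hydroxymethyl group. I see two ways to lay one molecule across the other. Path 1 pairs C6 with C7 and N2 with C3: `CC(=O)[N-:2][N+:1](C)=[CH2:6].C[C:7]#[C:3]CO>>CC(=O)[N:2]1[N:1](C)[CH2:6][C:7](C)=[C:3]1CO`. Path 2 pairs C6 with C3 and N2 with C7: `CC(=O)[N-:2][N+:1](C)=[CH2:6].C[C:7]#[C:3]CO>>CC(=O)[N:2]1[N:1](C)[CH2:6][C:3](CO)=[C:7]1C`. Each path makes two new bonds and closes a five-membered ring. C6-N1 drops to a single bond and C3-C7 drops to a double bond on both paths. The products differ in one place. `CC(=O)[N:2]1[C:3](CO)=[C:7](C)[CH2:6][N:1]1C` has the hydroxymethyl group on the ring carbon bonded to N2, and `CC(=O)N1C(C)=C(CO)CN1C` has the methyl group there. I commit to that reading of the fork.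

What should one make of this from the structures alone? The forecaster expected that the two paths would lie close together. It reasoned that the oxygen would pull density from C3 and that C3 should pair with C6, and that argument would lean toward path 2. It thought that the unsubstituted C6 should also sit best beside the carbon with the larger group. The forecaster argued that on path 1 the hydroxyl could reach the carbonyl oxygen of the acetyl group. It judged that this contact should outweigh both weak preferences. The forecaster expected that path 1 would have the lower barrier.

What follows is electronic energy at ωB97M-V/def2-TZVP on geometries from B3LYP-D3(BJ)/def2-SVP in the gas phase wherever nothing else is named, with each barrier counted from the separated molecules. The blind forecast that path 1 would have the lower barrier holds: the barrier in electronic energy above the separated molecules at ωB97M-V/def2-TZVP//B3LYP-D3(BJ)/def2-SVP in the gas phase on path 2, 13.8 kcal/mol, is higher than that on path 1, 6.8 kcal/mol. The barrier in electronic energy above the separated molecules at ωB97M-V/def2-TZVP//B3LYP-D3(BJ)/def2-SVP in the gas phase of path 2 lies 7.0 kcal/mol above that of path 1, and path 1 is favoured over path 2, of the paths computed. On the size of that gap, the blind forecast of 1.5 kcal/mol for the gap by which path 1 would lie below the other, both barriers taken in electronic energy above the separated molecules at ωB97M-V/def2-TZVP//B3LYP-D3(BJ)/def2-SVP in the gas phase, came out 5.5 kcal/mol too small.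

Next I look inside the two transition states. The bond orders are of Wiberg's kind, in the IAO basis and the charges are IAO charges, at B3LYP-D3(BJ)/def2-SVP. The transition state is early in both paths. How do the two new bonds compare across the paths? The two paths are about the same in the mean share of their change in bond order that the two forming bonds have made, the charge on C6 and the charge on N2, all at the transition state. I turn now to what differs. The balance between the new bonds is my next question. The synchronicity at the transition state of path 1, 0.62, is smaller than that at the transition state of path 2, 0.77. Which new bond is in the lead on path 1? At the transition state of path 1, C6-C7 is further along than N2-C3. Now I check the alkyne carbons, one path at a time. The alkyne carbons on path 1 carry a charge of -0.07 e on C7 at the transition state of path 1 and a charge of -0.03 e on C3. On path 2 the alkyne carbons carry a charge of -0.13 e on C3 at the transition state of path 2 and a charge of 0.01 e on C7.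

What about the two ring products? I set them side by side. The reaction energy in electronic energy between the separate, relaxed molecules of the two sides at ωB97M-V/def2-TZVP//B3LYP-D3(BJ)/def2-SVP in the gas phase on path 2, -63.3 kcal/mol, is higher than that on path 1, -67.1 kcal/mol. One more check remains, the barriers at the level that supplied the geometries. The barrier in electronic energy above the separated molecules at B3LYP-D3(BJ)/def2-SVP in the gas phase on path 2, 8.5 kcal/mol, is higher than that on path 1, -0.5 kcal/mol.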